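How high is the barrier of the step `CC(=O)N[c:1]1o[cH:2][cH:8][cH:7]1.COC(=O)[CH:5]=[O:4]>>COC(=O)[C@@H:5]1[C@@:1]2(NC(C)=O)O[C@H:2]([CH:8]=[CH:7]2)[O:4]1`, and what does its transition state look like?

The forecaster could see the structures, the bonds that change, the level, the medium and what was asked; it could see no number of the calculation. The step drawn here, read from left to right, is a hetero-Diels-Alder reaction of a diene with a heterodienophile. Partner A is `CC(=O)N[c:1]1[cH:7][cH:8][cH:2]o1`, which bears C1, C2, C7 and C8, and partner B is `COC(=O)[CH:5]=[O:4]`, which bears O4 and C5.

The drawn structures give the following connections. The five-membered ring of partner A holds C1, C2, C7, C8 and one ring oxygen. C1 bears the acetamido group, C2 bears a hydrogen, and both are bonded to the ring oxygen. C7 is bonded to C1, C8 is bonded to C2, and C7 and C8 are bonded to each other. In partner B, C5 bears the methoxycarbonyl group and is double-bonded to O4. Two bonds form, C1-C5 and C2-O4. C5-O4 drops to a single bond, as do C1-C7 and C8-C2, and C7-C8 rises to a double bond. The ring oxygen ends as a bridge between C1 and C2.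

The forecaster reasoned that the step would sacrifice the delocalisation of the ring and the carbonyl double bond. It judged that this sacrifice would be the main cost. The forecaster reasoned that the acetamido nitrogen would raise the occupied orbitals of the ring and that the ester would lower the acceptor orbital of the carbonyl. The forecaster concluded that this electronic match should keep the barrier moderate despite that cost. The forecaster expected C1-C5 to be the shorter forming bond because attack on the electrophilic carbonyl carbon should lead. It expected C2-O4 to stay longer. The forecaster pictured a central transition state because the ring would have to reorganise in one concerted event.

Now to the calculation. It locates a transition state with a single imaginary frequency of 539i cm-1, and the path runs in one stage.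

How long are the forming bonds at this point? The optimised structure has a C1-C5 distance of 1.94 Å at the transition state. The forecast of 2.10 Å for C1-C5 turned out 0.16 Å too long. The second forming bond shows a C2-O4 distance of 1.89 Å. The forecast of 2.25 Å for C2-O4 turned out 0.36 Å too long. The product end of the path has a C1-C5 distance of 1.60 Å at the product end of the path and a C2-O4 distance of 1.45 Å.

How far have the bonds changed? For this question, the bond orders are of Wiberg's kind, in the IAO basis and the charges are IAO charges, at B3LYP-D3(BJ)/def2-SVP. The saddle point carries a C1-C5 bond order of 0.52 at the transition state and a C2-O4 bond order of 0.45. Around the ring the structure shows a C7-C8 bond order of 1.63, a C1-C7 bond order of 1.16 and a C8-C2 bond order of 1.21. The carbonyl bond stands at a C5-O4 bond order of 1.32. C1-C5 has covered 58% of the way to its product bond order, and C2-O4 has covered 50% of the way to its product bond order. The two forming bonds have made 54% of their change in bond order on average, with a synchronicity of 0.93 at the transition state. The blind forecast that the transition state would be central holds: this is a central transition state.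

Which pair of frontier orbitals lies closest? The calculation places the HOMO of partner A at -5.7 eV at B3LYP-D3(BJ)/def2-SVP and the LUMO of partner B at -2.5 eV at B3LYP-D3(BJ)/def2-SVP. The gap from the HOMO of partner B to the LUMO of partner A at B3LYP-D3(BJ)/def2-SVP, 7.2 eV, is larger than the gap from the HOMO of partner A to the LUMO of partner B at B3LYP-D3(BJ)/def2-SVP, 3.2 eV.

What happens to the charge between the two molecules? Partner A has given up 0.35 e of charge at the transition state, and partner B has taken up 0.35 e of charge at the transition state. Of the atoms in the forming bonds, O4 shows a charge of -0.33 e on O4 at the reactant end of the path and then a charge of -0.43 e on O4 at the transition state. At C2 the corresponding values are a charge of 0.02 e on C2 at the reactant end of the path and then a charge of 0.18 e on C2 at the transition state.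

The last question concerns the energy. For the energies, unless something else is named, barriers are counted from the separated molecules and given in electronic energy, in the gas phase, at M06-2X/def2-TZVP//B3LYP-D3(BJ)/def2-SVP. The two sides of the step are separated by a reaction energy that comes to -1.9 kcal/mol between the separate, relaxed molecules of the two sides, in electronic energy at M06-2X/def2-TZVP//B3LYP-D3(BJ)/def2-SVP in the gas phase. The energy of the transition state divides into the cost of shaping each partner and the interaction between them: the 31.9 kcal/mol of electronic energy to distort partner A, the 16.6 kcal/mol of electronic energy to distort partner B and the electronic interaction energy of -35.0 kcal/mol between them add up to the barrier of 13.5 kcal/mol in electronic energy above the separated molecules at B3LYP-D3(BJ)/def2-SVP in the gas phase. The barrier asked for in the question comes out as a 17.2 kcal/mol barrier above the separated molecules, in electronic energy at M06-2X/def2-TZVP//B3LYP-D3(BJ)/def2-SVP in the gas phase. The blind forecast of 21.0 kcal/mol for the barrier in electronic energy above the separated molecules at M06-2X/def2-TZVP//B3LYP-D3(BJ)/def2-SVP in the gas phase turned out 3.8 kcal/mol too high.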